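Here is the step: `c1ccc(-n2nnc(C[C:3](c3ccccc3)=[O:1])n2)cc1.[FeH2:5]<-1<-2(<-[C-]#[O+])<-[NH:8](CC[P:7]1(C)C)CC[P:9]2(C)C>>[FeH+:5]<-1<-2(<-[NH:8](CC[P:7]1(C)C)CC[P:9]2(C)C)<-[C-]#[O+].c1ccc(-n2nnc(C[C@H:3](c3ccccc3)[O-:1])n2)cc1`. Walk along it from the phenyl ring at the far end of the organic partner. That ring sits on a nitrogen of a tetrazole ring, whose carbon carries a methylene group, and the methylene leads to C3, which bears O1 and another phenyl ring. Now cross to the metal. What does Fe5 hold? In the starting complex Fe5 holds carbon monoxide and an amine pincer with two dimethylphosphino arms. H5a and H5b sit on Fe5 as well, and N8 of the pincer carries H8. What happens to the bonds? In the drawing C3-H5b forms while Fe5-H5b breaks. The drawing shows a hydride transfer from iron to a carbonyl carbon, which gives an ion pair. At the start the two molecules form one complex. Behind both geometries and energies stands the neural network potential OrbMol v2. The complex was taken as a singlet throughout.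

The forecaster was given the structures, the type of step, the method and a remark on the start, and no number. The forecaster began with H5b, which shared the iron with a second hydride, H5a, and judged the Fe5-H5b bond weak and already polarised towards hydrogen, with the electron-rich low-spin iron and its donating phosphine arms pushing the same way and the carbon monoxide only partly offsetting them. It then pictured H8 on N8 reaching O1 in a hydrogen bond, which held the ketone in an outer-sphere position and eased the growing negative charge. An aryl ketone had conjugation to lose on attack, yet the electron-withdrawing methylene bearing the tetrazole made C3 more electrophilic and helped carry the alkoxide, and the forecaster settled on a low barrier, with a modest price for bending the carbonyl and separating charge. Charge separation in the gas phase was normally expensive, it granted, but here cation and alkoxide stayed in tight contact, held by that strong hydrogen bond and by electrostatic attraction towards the vacant site on iron. The remaining hydride, H5a, also supported the cation, and with the strong new C3-H5b bond these effects seemed to outweigh the cost a little, leaving the step slightly exothermic in its view. With energetics near thermoneutral and a hydridic donor, it placed the saddle point somewhat early, with H5b only moderately stretched from iron and C3-H5b still long.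

How steep is the climb, then? OrbMol v2 aims to copy ωB97M-V/def2-TZVPD; a small network trained at that level on similar steps corrected the electronic energies. Zero-point energy is not part of the electronic energies, and a hydrogen moves in this step. Numbers mean gas-phase electronic energy, measured from the starting minimum. The computation finds a 7.9 kcal/mol barrier. Just one starting arrangement and conformer of the partners was followed. The forecast of 9.0 kcal/mol for the barrier proved 1.1 kcal/mol too high. Counted from the start, the final form is 1.8 kcal/mol higher. For end minus start the guess came to -3.0 kcal/mol, 4.8 kcal/mol too low. The calculation also finds a return barrier of 6.1 kcal/mol. What does the saddle point look like? C3-H5b is 1.63 Å at the top of the barrier. The guess for C3-H5b at the transition state, 1.62 Å, proved 0.01 Å too short. At the top of the barrier Fe5-H5b comes to 1.66 Å. The guess for Fe5-H5b in the transition state, 1.64 Å, was 0.02 Å too short. And the partner atoms, O1 and H8? O1···H8 is 1.87 Å at the top of the barrier, and N8-H8 reads 1.03 Å at the top of the barrier. O1-C3 is 1.24 Å at the top of the barrier. Around the iron, Fe5-N8 measures 2.07 Å at the top of the barrier. Fe5-P7 is 2.18 Å at the top of the barrier, and at the top of the barrier Fe5-P9 stands at 2.19 Å. Fe5-H5a measures 1.54 Å at the top of the barrier. How does the step finish? The step ends at an ion pair, in which O1 is held by H8 on N8. The drawing omits it, but at the end H5b is still held by Fe5 as well. No bond lengths are given for the start and the end, as too few were checked. Only this step of the cycle was calculated.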